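`C[C@@:2]1(Oc2ccccc2)[CH:6]=[CH:8][C:4]1=O`

The bonds to be made and broken here carry the atom labels C2, C4, C6 and C8 of the reaction as drawn, `C[C@@:2]1(Oc2ccccc2)[CH:6]=[CH:8][C:4]1=O>>C/[C:2](Oc1ccccc1)=[CH:6]\[CH:8]=[C:4]=O`. C4-C2 breaks, and the four-membered ring opens. In the same step, C4-C8 rises to a double bond, C6-C2 rises to a double bond, and C8-C6 drops to a single bond. C2 keeps its methyl group and its phenoxy group throughout, and C4 keeps its oxygen. In the product, C4 stands between C8 and that oxygen, with a double bond on each side. As drawn, from left to right, this step is an electrocyclic ring opening of a cyclobutenone to a vinylketene.

The saddle point and the minima on both sides were optimised at B3LYP-D3(BJ)/def2-SVP, and each of the other levels discussed here is a single point on those structures. Two questions are open. What does going from the geometry's own level to each of the others do to the barrier? And how high is the barrier at each level? Throughout, barriers are counted from the reactant at its lowest located minimum; unless something else is named they are given in electronic energy, in the gas phase, at B3LYP-D3(BJ)/def2-SVP.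

The shifts come first, beginning with the level that keeps the basis set of the geometry: in electronic energy in the gas phase, the change from B3LYP-D3(BJ)/def2-SVP to PBE0-D3(BJ)/def2-SVP//B3LYP-D3(BJ)/def2-SVP raises the barrier, counted from the reactant at its lowest located minimum, by 2.4 kcal/mol. Two levels with the other basis set remain. For the first of them, in electronic energy in the gas phase, the change from B3LYP-D3(BJ)/def2-SVP to M06-2X/def2-TZVP//B3LYP-D3(BJ)/def2-SVP raises the barrier, counted from the reactant at its lowest located minimum, by 2.7 kcal/mol. For the second, in electronic energy in the gas phase, the change from B3LYP-D3(BJ)/def2-SVP to ωB97M-V/def2-TZVP//B3LYP-D3(BJ)/def2-SVP raises the barrier, counted from the reactant at its lowest located minimum, by 3.6 kcal/mol.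

Now the barriers themselves, beginning at the geometry's own level, where the calculation arrives at a barrier above the reactant at its lowest located minimum, in electronic energy at B3LYP-D3(BJ)/def2-SVP in the gas phase that comes to 23.4 kcal/mol. The series continues with a barrier above the reactant at its lowest located minimum, in electronic energy at PBE0-D3(BJ)/def2-SVP//B3LYP-D3(BJ)/def2-SVP in the gas phase that comes to 25.8 kcal/mol. Next comes a barrier above the reactant at its lowest located minimum, in electronic energy at M06-2X/def2-TZVP//B3LYP-D3(BJ)/def2-SVP in the gas phase that comes to 26.1 kcal/mol. The series closes with a barrier above the reactant at its lowest located minimum, in electronic energy at ωB97M-V/def2-TZVP//B3LYP-D3(BJ)/def2-SVP in the gas phase that comes to 27.0 kcal/mol.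

What separates the two ends of the step in energy? The series of levels opens here with a -6.9 kcal/mol reaction energy between the reactant and the product, each at its lowest located minimum, in electronic energy at B3LYP-D3(BJ)/def2-SVP in the gas phase. It continues with a -3.1 kcal/mol reaction energy between the reactant and the product, each at its lowest located minimum, in electronic energy at PBE0-D3(BJ)/def2-SVP//B3LYP-D3(BJ)/def2-SVP in the gas phase. Next stands a -7.0 kcal/mol reaction energy between the reactant and the product, each at its lowest located minimum, in electronic energy at M06-2X/def2-TZVP//B3LYP-D3(BJ)/def2-SVP in the gas phase. The last entry is a -4.0 kcal/mol reaction energy between the reactant and the product, each at its lowest located minimum, in electronic energy at ωB97M-V/def2-TZVP//B3LYP-D3(BJ)/def2-SVP in the gas phase.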